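What barrier and what kind of transition state belong to the step `N[C:5]#[N:3].C[CH:9]([N:2](N)N)[CH3:6]>>C[CH:9]=[CH2:6].N/[C:5](=[N:3]/[H])[N:2](N)N`? A forecaster could see the structures and the bonds that change, but could see no number of the calculation. Partner A is `[N:3]#[C:5]N`, which bears N3 and C5, and partner B is `C[CH:9]([CH3:6])[N:2](N)N`, which bears N2, C6, H6 and C9. In partner B, N2 carries two amino groups and is bonded to C9. C9 also carries a methyl group and the methyl carbon C6, which bears H6. In partner A, C5 carries an amino group and is triple-bonded to N3. The products are `[CH2:6]=[CH:9]C` and `[H]/[N:3]=[C:5](/N)[N:2](N)N`. So N2-C5 and N3-H6 form, C6-H6 and C9-N2 break, the triple bond C5-N3 becomes a double bond, and C9-C6 rises to a double bond.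

The forecaster pictured a group transfer through a six-membered cyclic arrangement. It reasoned that a strong carbon-nitrogen bond and a hydrogen on an unactivated methyl carbon would both have to give way in one step. The forecaster thought the cyclic array would keep charge separation small, but it argued that the bond count would still weigh on the barrier. It expected the addition of N2 to C5 to lead the motion. The new N2-C5 bond should therefore be short already at the transition state, and C9-N2 should be clearly stretched. The forecaster judged that bond formation and rupture would balance, and it concluded that the transition state would be central.

Now to the calculation. Energies are given in electronic energy at M06-2X/def2-TZVP//B3LYP-D3(BJ)/def2-SVP in the gas phase, unless something else is named, and a barrier is counted from the separated molecules. Here the path runs in one stage. The step as a whole carries a reaction energy of -1.3 kcal/mol in electronic energy between the separate, relaxed molecules of the two sides at M06-2X/def2-TZVP//B3LYP-D3(BJ)/def2-SVP in the gas phase. On the frontier orbitals, the gap from the HOMO of partner A to the LUMO of partner B at B3LYP-D3(BJ)/def2-SVP, 8.6 eV, is larger than the gap from the HOMO of partner B to the LUMO of partner A at B3LYP-D3(BJ)/def2-SVP, 6.4 eV. Split by partner, the 31.3 kcal/mol of electronic energy to distort partner A, the 50.2 kcal/mol of electronic energy to distort partner B and the electronic interaction energy of -33.5 kcal/mol between them add up to the barrier of 48.0 kcal/mol in electronic energy above the separated molecules at B3LYP-D3(BJ)/def2-SVP in the gas phase. How high is the climb at the reference level of these energies? The barrier itself comes to a barrier of 57.4 kcal/mol in electronic energy above the separated molecules at M06-2X/def2-TZVP//B3LYP-D3(BJ)/def2-SVP in the gas phase. The blind forecast of 44.0 kcal/mol for the barrier in electronic energy above the separated molecules at M06-2X/def2-TZVP//B3LYP-D3(BJ)/def2-SVP in the gas phase was 13.4 kcal/mol too low.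

Next come the bonds, beginning with the new bond to C5. The optimised structure has N2-C5 at 1.50 Å at the transition state; the forecast of 1.75 Å for N2-C5 was 0.25 Å too long. The bond from N2 to C9 starts from C9-N2 at 1.48 Å at the reactant end of the path. Next comes C9-N2 at 1.97 Å at the transition state. The forecast of 2.05 Å for C9-N2 was 0.08 Å too long, which counts as a hit. H6 stands between its two heavy atoms with C6-H6 at 1.32 Å and N3-H6 at 1.38 Å. The saddle point has a single imaginary frequency of 1288i cm-1. N3-H6 makes up 50% of the stretching of the four forming and breaking bonds in the imaginary mode, and C6-H6 makes up 48% of the stretching of the four forming and breaking bonds in the imaginary mode.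

How far has each bond come? The charges are IAO charges and the bond orders are of Wiberg's kind, in the IAO basis, at B3LYP-D3(BJ)/def2-SVP. N2-C5 has covered 82% of the way to its product bond order at the transition state, and C9-N2 has covered 51% of the way to its product bond order. For the hydrogen, C6-H6 has covered 47% of the way to its product bond order, and N3-H6 has covered 41% of the way to its product bond order. Across all four bonds the structure has a synchronicity of 0.84 at the transition state, and on average the four forming and breaking bonds stand at 55% of their change in bond order at the transition state. On the look of the transition state, the blind forecast that the transition state would be central holds: this is a central transition state.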